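The fluoro member: `F[C:1]1=[CH:2][CH:5]=[CH:3][C@H:4]1[SiH3:6]>>F[C@:1]1([SiH3:6])[CH:2]=[CH:5][CH:3]=[CH:4]1`. The formyl member: `O=C[C:1]1=[CH:2][CH:5]=[CH:3][C@H:4]1[SiH3:6]>>O=C[C@:1]1([SiH3:6])[CH:2]=[CH:5][CH:3]=[CH:4]1`.

Read from left to right, both reactions drawn here are of one class: each is a [1,5]-sigmatropic shift of a silyl group around a cyclopentadiene ring.

The same ring stands in the fluoro member and the formyl member: a five-membered carbon ring with two double bonds and a silyl group on its one saturated carbon. In each reactant that saturated carbon is C4, the silicon is Si6, and the double bonds are C1-C2 and C5-C3. In both reactions the Si6-C4 bond breaks and the Si6-C1 bond forms, C1 being a ring neighbour of C4. C1-C2 and C5-C3 each drop to a single bond; C4-C3 and C2-C5 each rise to a double bond. One group differs: C1 carries a fluoro group in the fluoro member and a formyl group in the formyl member. This group sits directly on C1, the atom that gains the bond to Si6. In each product the saturated ring carbon is C1, bearing both the silyl group and the fluoro or formyl group, and C4 carries one hydrogen.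

Both levels are asked on one set of geometries, optimised at B3LYP-D3(BJ)/def2-SVP; the zero of both barriers is the reactant at its lowest located minimum; the kind of energy and the medium stay the same throughout: electronic energy, in the gas phase; two barriers that lie 1.0 kcal/mol or less apart count as too close to call.

At B3LYP-D3(BJ)/def2-SVP the barrier is 19.8 kcal/mol for the fluoro member and 17.4 kcal/mol for the formyl member; the formyl member's is the lower by 2.4 kcal/mol.

The fluoro member comes to a barrier of 19.1 kcal/mol at B3LYP-D3(BJ)/def2-TZVP, the formyl member to one of 17.2 kcal/mol; between the two lies a gap of 1.9 kcal/mol, the formyl member being the lower.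

Between B3LYP-D3(BJ)/def2-SVP and B3LYP-D3(BJ)/def2-TZVP the two barriers move by -0.7 kcal/mol (the fluoro member) and -0.2 kcal/mol (the formyl member); the gap, the formyl member's barrier less the fluoro member's, goes from -2.4 kcal/mol to -1.9 kcal/mol: a move of 0.5 kcal/mol.

Among 132 counted pairs that 107 reactions of the class form, the median size of a barrier's move is 0.4 kcal/mol, that of a gap's move 0.3 kcal/mol; 0.6 kcal/mol or less holds for eight of ten gaps; where the gap is called at B3LYP-D3(BJ)/def2-SVP, in 98 pairs, the order holds at B3LYP-D3(BJ)/def2-TZVP in 93, turns in none and is too close to call in 5; this pair is one of those counted.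

As for a further pair of this class, the estimate of the gap at B3LYP-D3(BJ)/def2-TZVP is the gap at B3LYP-D3(BJ)/def2-SVP, to within 0.6 kcal/mol in eight cases of ten; a single barrier moves further, though by less than twice as much: 0.4 kcal/mol in the median against 0.3 kcal/mol; these numbers leave aside how near either level comes to the truth.

This pair's gap moves by 0.5 kcal/mol, within the 0.6 kcal/mol that eight of ten keep; the pair's order holds: the formyl member has the lower barrier at B3LYP-D3(BJ)/def2-SVP and at B3LYP-D3(BJ)/def2-TZVP.

How often such an estimate holds was counted on some computed cases of the class; for further cases it may hold less often.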